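Let us read the drawing together, atom by atom. Take the ketene partner, `CC(C)[C:9]([C:3](C)=[O:10])=[C:6]=[O:5]`. You can see that C9 carries an isopropyl group and is bonded to C3. C3 carries a methyl group and a double bond to O10. C9 is also double-bonded to C6, the central carbon of the ketene, and C6 is double-bonded to O5. Now take the alkyne, `C[C:7]#[C:1]C`: C1 and C7 share the triple bond, and each carries a methyl group. You can write the whole step as `CC(C)[C:9]([C:3](C)=[O:10])=[C:6]=[O:5].C[C:7]#[C:1]C>>CC(C)[c:9]1[c:3](C)[o:10][c:7](C)[c:1](C)[c:6]1=[O:5]`.

As drawn, from left to right, this step is a [4+2] cycloaddition of an alpha-oxoketene with an alkyne to a 4H-pyran-4-one.

Which bonds must appear? Two new bonds must form, O10-C7 and C6-C1. The drawn product, `Cc1oc(C)c(C(C)C)c(=O)c1C`, has a six-membered ring.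

What would you expect from these structures alone? The forecaster reasoned that the ketene carbon C6 was strongly electrophilic and that the alkyne carbons were modestly nucleophilic. It expected the alkyne to reach toward C6, so that C6-C1 would change before O10-C7. It reasoned that O10 would then swing in to close the ring. The forecaster expected one stage, since the second bond should already be forming as the first completes. It reasoned that the first bond should be well developed at the transition state and the second only beginning. The forecaster judged the transition state central. The forecaster also guessed a height for the barrier that this ketene should face at this internal alkyne.

Now go to the calculation. The level is B3LYP-D3(BJ)/def2-SVP in the gas phase and the energies are given in electronic energy, unless something else is named; a barrier is counted from the complex of the two partners. By bond order is meant the Wiberg bond order in the IAO basis.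

Look at O10-C7 and C6-C1. 1% into the stretch of the path in which the bonds change, the electronic energy at B3LYP-D3(BJ)/def2-SVP in the gas phase stands at 13.9 kcal/mol above the complex of the two partners; O10-C7 is 2.59 Å long (bond order 0.02), C6-C1 is 2.44 Å long (0.10).

Where does the transition state lie? The transition state lies at 35% of the stretch of the path in which the bonds change. The blind forecast that the transition state would be central does not hold: the two forming bonds have made 27% of their change in bond order at the transition state, on average: by that measure (under 40% early, over 60% late) it is early; where it lies on the way, in per cent of the stretch, is another measure.

How high is that transition state? The climb comes out as a 27.5 kcal/mol barrier in electronic energy above the complex of the two partners at ωB97M-V/def2-TZVP//B3LYP-D3(BJ)/def2-SVP in the gas phase. Beside it stands a 21.4 kcal/mol barrier in electronic energy above the complex of the two partners at B3LYP-D3(BJ)/def2-SVP in the gas phase. The blind forecast of 20.0 kcal/mol for the barrier in electronic energy above the complex of the two partners at B3LYP-D3(BJ)/def2-SVP in the gas phase lies 1.4 kcal/mol under the calculated value and counts as a hit.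

Do the two bonds change together, or one after the other? At the transition state, C6-C1 is further along than O10-C7. C6-C1 reaches half of its change at 39% of the stretch of the path in which the bonds change; O10-C7 reaches half of its change at 67% of that stretch. The blind forecast that C6-C1 would change before O10-C7 along the path holds: along the path O10-C7 lags behind C6-C1.

As for the shape of the whole path, the forecast that the path would run in one stage holds: the path runs in one stage.

Return to O10-C7 and C6-C1 near the close of the stretch. 97% into the stretch of the path in which the bonds change, the electronic energy at B3LYP-D3(BJ)/def2-SVP in the gas phase stands at 20.8 kcal/mol below the complex of the two partners; O10-C7 is 1.47 Å long (bond order 0.97), C6-C1 is 1.49 Å long (1.01).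

The point at 97% of that stretch is not the path's end: its energy stands 36.0 kcal/mol above the minimum at the product end of the path. The calculation gives a reaction energy of -56.8 kcal/mol in electronic energy between the minima at the two ends of the path at B3LYP-D3(BJ)/def2-SVP in the gas phase.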